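Two bonds have to be made here, and the drawing names them: `[CH:5]#[N+:3][NH-:8].c1ccc(/[CH:6]=[N:1]/c2ccoc2)cc1>>c1ccc([C@@H:6]2[NH:8][N:3]=[CH:5][N:1]2c2ccoc2)cc1`. C5-N1 forms and N8-C6 forms. No bond is drawn as breaking outright. N1-C6, the double bond of the imine, drops to a single bond, and C5-N3 is drawn triple on the left and double on the right. The carbon end of the three-atom unit, C5, goes to the imine nitrogen N1, and its nitrogen end, N8, goes to the imine carbon C6. A ring of five atoms closes, with C5, N3, N8, C6 and N1 in it. The phenyl group stays on C6 and the furan ring stays on N1.

The step drawn here, read from left to right, is a 1,3-dipolar cycloaddition of a nitrile imine to an imine.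

What remains open is the height of the climb, and what the word barrier refers to. How high does the saddle point of this step lie? Above which starting point? How far does the number move when the energy is taken at another level on the same geometries?

The level is ωB97M-V/def2-TZVP//B3LYP-D3(BJ)/def2-SVP in the gas phase, the energies are given in electronic energy and a barrier is counted from the separated molecules, unless something else is named. Here the step has a 5.3 kcal/mol barrier at ωB97M-V/def2-TZVP//B3LYP-D3(BJ)/def2-SVP in the gas phase, in electronic energy, above the separated molecules.

Two partners offer two places to start the count. What does the count from the complex give? The calculation finds an 11.3 kcal/mol barrier at ωB97M-V/def2-TZVP//B3LYP-D3(BJ)/def2-SVP in the gas phase, in electronic energy, above the complex of the two partners. And how far apart do the two zeros lie at the level of the geometries? Counted from the complex of the two partners the barrier in electronic energy at B3LYP-D3(BJ)/def2-SVP in the gas phase is 7.2 kcal/mol higher than counted from the separated molecules. Keep basis-set superposition in mind: with a double-zeta basis, partners that sit close use each other's basis functions, so the complex and the saddle point both come out a few kcal/mol too low relative to the separated molecules.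

Now the energy method changes while the structures stay as they are. Which numbers come out? Side by side, the barrier in electronic energy above the separated molecules in the gas phase, always with the saddle point and the minima on both sides as optimised at B3LYP-D3(BJ)/def2-SVP, comes to 3.2 kcal/mol at B3LYP-D3(BJ)/def2-SVP, 4.8 kcal/mol at M06-2X/6-311+G(d,p), 7.8 kcal/mol at M06-2X/def2-TZVP, 8.2 kcal/mol at ωB97X-D/def2-TZVP and 5.3 kcal/mol at ωB97M-V/def2-TZVP.

How does each level stand against the one that made the geometries? With B3LYP-D3(BJ)/def2-SVP as the reference, M06-2X/6-311+G(d,p)//B3LYP-D3(BJ)/def2-SVP gives a barrier, counted from the separated molecules, that is 1.6 kcal/mol higher, in electronic energy in the gas phase. The same functional with its other basis set comes next: with B3LYP-D3(BJ)/def2-SVP as the reference, M06-2X/def2-TZVP//B3LYP-D3(BJ)/def2-SVP gives a barrier, counted from the separated molecules, that is 4.6 kcal/mol higher, in electronic energy in the gas phase. Another functional gives the remaining shift: with B3LYP-D3(BJ)/def2-SVP as the reference, ωB97X-D/def2-TZVP//B3LYP-D3(BJ)/def2-SVP gives a barrier, counted from the separated molecules, that is 5.0 kcal/mol higher, in electronic energy in the gas phase.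

Where does the step lead, once the ring has closed?

The path shows a -47.0 kcal/mol reaction energy at B3LYP-D3(BJ)/def2-SVP in the gas phase, in electronic energy, between the minima at the two ends of the path.

The step ends with a -53.7 kcal/mol reaction energy at ωB97M-V/def2-TZVP//B3LYP-D3(BJ)/def2-SVP in the gas phase, in electronic energy, between the minima at the two ends of the path.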